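`CC(=O)N(C)[C:3](/[CH:2]=[CH:1]\[CH:7]=[CH2:8])=[C:4]=O`

Notes on this one. C3 in `CC(=O)N(C)[C:3](/[CH:2]=[CH:1]\[CH:7]=[CH2:8])=[C:4]=O>>CC(=O)N(C)[C:3]1=[CH:2][CH:1]=[CH:7][CH2:8][C:4]1=O` carries three things: the nitrogen of the amide group, which also holds a methyl group and an acetyl group; the ketene carbon C4, double-bonded to C3 and to its oxygen; and the chain that starts at C2.

As drawn, from left to right, this step is a six-electron ring closure of a dienylketene to a cyclohexa-2,4-dienone.

The reactant is an open chain. Its carbon backbone runs C4, C3, C2, C1, C7, C8, with double bonds at C4-C3, C2-C1 and C7-C8 and single bonds at C3-C2 and C1-C7. C2, C1 and C7 each bear one hydrogen, C4 bears none, and C8 is a methylene end with two. Across C2-C1 the drawing places C3 and C7 cis.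

One bond forms: C4-C8, between the ketene carbon and the methylene end. No bond breaks. The remaining changes are changes of order along the chain. C4-C3 drops to a single bond, C2-C1 drops to a single bond, and C7-C8 drops to a single bond. C3-C2 rises to a double bond, and C1-C7 rises to a double bond. Every hydrogen stays on its carbon, and the amide group stays on C3 with its own bonds unchanged.

The product has a new six-membered carbon ring, closed by C4-C8. In it C4 is a ketone carbon bearing its oxygen, C8 is a methylene group, and C3 bears the amide nitrogen on a ring double bond.

Geometries from B3LYP-D3(BJ)/def2-SVP; on them electronic energies in the gas phase, barriers from the reactant at its lowest located minimum. 11.0 kcal/mol at M06-2X/def2-TZVP, 10.2 kcal/mol at ωB97M-V/def2-TZVP: this step's barrier moves by -0.8 kcal/mol between the two. In its class, 63 steps computed alike, the same change comes to -0.7 kcal/mol in the median and to between -1.1 kcal/mol and -0.5 kcal/mol in eight of ten: this step lies inside that span. For a next step of this class computed alike: add the class's median to the barrier at M06-2X/def2-TZVP and allow for 0.4 kcal/mol: so near the sum came to the barrier at ωB97M-V/def2-TZVP in eight of ten or more of these steps. For this step too the sum came within the allowance: 10.3 kcal/mol, 0.1 kcal/mol from its barrier at ωB97M-V/def2-TZVP.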